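In `C[CH:1]=[C:6]=O.FC(F)C[CH:4]=[O:3]>>C[C@@H:1]1[C:6](=O)[O:3][C@@H:4]1CC(F)F`, C1-C4 forms, C6-O3 forms, C1-C6 drops to a single bond and C4-O3 drops to a single bond. As drawn, from left to right, this step is a [2+2] cycloaddition of a ketene with a carbonyl compound to a beta-lactone. Reading the partners as drawn, C1 carries a methyl group and is doubly bonded to C6, which carries the second oxygen of the product. C4 is the aldehyde carbon and carries a difluoroethyl chain. Once C1 is joined to C4 and C6 to O3, these four atoms close a ring.

How high is the barrier to this ring closure? And which number is meant when one saddle point is quoted under different kinds of energy, levels of theory and media?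

As a convention for what comes next, barriers are counted from the separated molecules; unless something else is named they are given in electronic energy, in the gas phase, at ωB97M-V/def2-TZVP//B3LYP-D3(BJ)/def2-SVP. For this saddle point the calculation yields a barrier in electronic energy above the separated molecules at ωB97M-V/def2-TZVP//B3LYP-D3(BJ)/def2-SVP in the gas phase that comes to 23.0 kcal/mol.

The first correction is the zero-point energy. With it the step has a barrier in electronic energy with zero-point energy above the separated molecules at ωB97M-V/def2-TZVP//B3LYP-D3(BJ)/def2-SVP in the gas phase that comes to 24.8 kcal/mol. Enthalpy is the next kind of energy. Here the step shows a barrier in enthalpy above the separated molecules at ωB97M-V/def2-TZVP//B3LYP-D3(BJ)/def2-SVP in the gas phase that comes to 24.0 kcal/mol. One kind further on, the step carries a barrier in free energy (harmonic, 1 atm) above the separated molecules at ωB97M-V/def2-TZVP//B3LYP-D3(BJ)/def2-SVP in the gas phase that comes to 37.6 kcal/mol. The treatment of the low modes is a further choice. Under that choice the step carries a barrier in free energy (low modes after Grimme, 1 atm) above the separated molecules at ωB97M-V/def2-TZVP//B3LYP-D3(BJ)/def2-SVP in the gas phase that comes to 38.1 kcal/mol.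

The standard state names the reference to which a free energy refers: for dissolved molecules a fixed concentration, where a gas has a fixed pressure. On that reference the step carries a barrier in free energy (harmonic, 1 M) above the separated molecules at ωB97M-V/def2-TZVP//B3LYP-D3(BJ)/def2-SVP in the gas phase that comes to 35.7 kcal/mol. With both choices made, the figure is a barrier in free energy (low modes after Grimme, 1 M) above the separated molecules at ωB97M-V/def2-TZVP//B3LYP-D3(BJ)/def2-SVP in the gas phase that comes to 36.2 kcal/mol.

The geometries now stay fixed while the method changes. On the geometries optimised at B3LYP-D3(BJ)/def2-SVP, the saddle point's and those of the minima on both sides, the barrier in electronic energy above the separated molecules in the gas phase comes to 18.9 kcal/mol at B3LYP-D3(BJ)/def2-SVP, 22.5 kcal/mol at B3LYP-D3(BJ)/def2-TZVP, 17.2 kcal/mol at PBE0-D3(BJ)/def2-SVP, 25.5 kcal/mol at ωB97X-D/def2-TZVP and 23.0 kcal/mol at ωB97M-V/def2-TZVP. The first comparison changes the basis set alone. In electronic energy in the gas phase, the change from B3LYP-D3(BJ)/def2-SVP to B3LYP-D3(BJ)/def2-TZVP//B3LYP-D3(BJ)/def2-SVP raises the barrier, counted from the separated molecules, by 3.7 kcal/mol. The second changes the functional on the same basis set. In electronic energy in the gas phase, the change from B3LYP-D3(BJ)/def2-SVP to PBE0-D3(BJ)/def2-SVP//B3LYP-D3(BJ)/def2-SVP lowers the barrier, counted from the separated molecules, by 1.7 kcal/mol. The third changes functional and basis set at once. In electronic energy in the gas phase, the change from B3LYP-D3(BJ)/def2-SVP to ωB97X-D/def2-TZVP//B3LYP-D3(BJ)/def2-SVP raises the barrier, counted from the separated molecules, by 6.6 kcal/mol.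

Continuum solvent models come last, starting with one solvent under two models. Going from the gas phase to a conductor-like polarizable continuum model of acetonitrile at B3LYP-D3(BJ)/def2-SVP, in electronic energy, raises the barrier, counted from the separated molecules, by 1.2 kcal/mol, and going from the gas phase to the SMD (solvation model based on density) continuum model of acetonitrile at B3LYP-D3(BJ)/def2-SVP, in electronic energy, moves the barrier, counted from the separated molecules, by 0.8 kcal/mol, which counts as about the same. The second solvent is treated with the same two models. Going from the gas phase to a conductor-like polarizable continuum model of toluene at B3LYP-D3(BJ)/def2-SVP, in electronic energy, moves the barrier, counted from the separated molecules, by 0.7 kcal/mol, which counts as about the same, and going from the gas phase to the SMD (solvation model based on density) continuum model of toluene at B3LYP-D3(BJ)/def2-SVP, in electronic energy, moves the barrier, counted from the separated molecules, by 0.6 kcal/mol, which counts as about the same.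

Where does the step lead? It ends in the beta-lactone `C[C@@H]1C(=O)O[C@@H]1CC(F)F`, with its four-membered ring. The calculation gives a reaction energy in electronic energy between the minima at the two ends of the path at ωB97M-V/def2-TZVP//B3LYP-D3(BJ)/def2-SVP in the gas phase that comes to -31.2 kcal/mol, beside a reaction energy in electronic energy between the minima at the two ends of the path at B3LYP-D3(BJ)/def2-SVP in the gas phase that comes to -29.1 kcal/mol.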